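`COC(=O)[C@:5]12[C@H](SC)C[C@H:9]([CH:8]=[N:4]1)[N:7]=[N:6]2>>COC(=O)[C:5]1=[N:4][CH:8]=[CH:9]C[C@H]1SC.[N:7]#[N:6]`

`CS[C@H]1C[C@H:9]2[CH:8]=[N:4][C@:5]1(C)[N:6]=[N:7]2>>CS[C@H]1C[CH:9]=[CH:8][N:4]=[C:5]1C.[N:7]#[N:6]`

As drawn, from left to right, either reaction is a retro-Diels-Alder loss of dinitrogen from the bridged adduct of an azine and an alkene or allene.

Single change between the two structures: the group on C5, a methoxycarbonyl group in the methoxycarbonyl member and a methyl group in the methyl member. Everything else in the drawing is shared. Each reactant is a bridged bicycle with C5 and C9 as bridgeheads, joined by three two-atom bridges: N6 and N7, double-bonded to each other; N4 and C8, also double-bonded to each other; and a carbon pair, made up of a methylene on C9 and a carbon on C5 that bears a methylthio group. Two bonds break in both reactions, C5-N6 and N7-C9, and no new pair of atoms is joined. C5-N4 rises to a double bond, C9-C8 rises to a double bond, C8-N4 drops to a single bond, and N6-N7 ends as the triple bond of dinitrogen. The changed group stands directly on a reacting atom: C5 loses its bond to N6. Products: dinitrogen, plus a six-membered ring of N4, C5, C8, C9 and the carbon pair, with the changed group still on C5 and the methylthio group on the neighbouring carbon.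

The energies at both levels rest on the geometries optimised at B3LYP-D3(BJ)/def2-SVP; no lower barrier is named where the two lie within 1.0 kcal/mol; the zero of both barriers is the reactant at its lowest located minimum; every barrier below is an electronic energy in the gas phase.

The methoxycarbonyl member's barrier stands at 3.8 kcal/mol and the methyl member's at 5.8 kcal/mol at B3LYP/def2-SVP: the methoxycarbonyl member has the lower barrier, by 2.0 kcal/mol.

The barriers at B3LYP-D3(BJ)/def2-SVP are 5.5 kcal/mol for the methoxycarbonyl member and 6.0 kcal/mol for the methyl member, a gap of 0.5 kcal/mol: too close to call.

The barriers move by +1.7 kcal/mol for the methoxycarbonyl member and by +0.2 kcal/mol for the methyl member between B3LYP/def2-SVP and B3LYP-D3(BJ)/def2-SVP; with its sign, as the methyl member's barrier less the methoxycarbonyl member's, the gap reads +2.0 kcal/mol and then +0.5 kcal/mol: a move of 1.5 kcal/mol.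

For the 416 pairs counted in this class, which 385 reactions make up, the sizes of the moves have these medians: 0.3 kcal/mol for a barrier, 0.1 kcal/mol for a gap; for eight of ten gaps the move is 0.3 kcal/mol or less; where the gap is called at B3LYP/def2-SVP, in 70 pairs, the order holds at B3LYP-D3(BJ)/def2-SVP in 51, turns in none and is too close to call in 19; the class's count takes in this pair too.

If a further pair of this class is in question, the gap at B3LYP/def2-SVP stands for the gap at B3LYP-D3(BJ)/def2-SVP, give or take 0.3 kcal/mol in eight cases of ten; a barrier by itself moves by 0.3 kcal/mol in the median, at least twice as far as a gap (0.1 kcal/mol); what is counted is what the change of level does to a pair's gap, not the error of either level.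

For this pair the gap's move is 1.5 kcal/mol: beyond the 0.3 kcal/mol that covers eight cases of ten; and the order that is called at B3LYP/def2-SVP cannot be called at B3LYP-D3(BJ)/def2-SVP.

How often such an estimate holds was counted on some computed cases of the class; for further cases it may hold less often.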